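`[H]/N=C1\C[CH2:4][C:7]1(C)[C-:9]=[NH2+:6]`

Student: When I quote a barrier for this ring expansion, how much does the number depend on the level I name with it?

Tutor: Begin with the ring of atoms in which the bonds change. At the saddle point the reacting atoms C4, C7 and C9 form a ring of three. To see where it comes from, read the reactant `[H]/N=C1\C[CH2:4][C:7]1(C)[C-:9]=[NH2+:6]`. It holds a four-membered carbon ring. One ring carbon carries the imine nitrogen, and next to it stands C7, a ring carbon with four carbon neighbours. Those neighbours include a methyl group, the ring methylene C4 and, outside the ring, C9. C9 is drawn with a negative formal charge and a double bond to N6, which carries the positive one.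

Now read the product `[H]/N=C1\C[CH2:4][C:9]([NH2:6])=[C:7]1C`. The methylene C4 has moved from C7 to the neighbouring C9: C4-C7 breaks and C4-C9 forms. C9 thereby enters the ring, so the ring now counts five carbons. C9-C7 rises to a double bond, C9-N6 drops to a single bond, and both formal charges are gone. N6 ends as an amino group on the new ring alkene.

The saddle point and the minima on both sides of it were optimised at B3LYP-D3(BJ)/def2-SVP, and the two other levels are single points on those structures. Two questions are open. By how much does the barrier move at each of the other levels, and in which direction?

One convention comes before any energy: unless something else is named, an energy here is an electronic energy at B3LYP-D3(BJ)/def2-SVP in the gas phase, and a barrier is counted from the minimum at the reactant end of the path.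

Take the shifts before the barriers, one level after the other. According to the calculation, going from B3LYP-D3(BJ)/def2-SVP to M06-2X/def2-TZVP//B3LYP-D3(BJ)/def2-SVP, in electronic energy in the gas phase, moves the barrier, counted from the minimum at the reactant end of the path, by 0.1 kcal/mol, which counts as about the same. For the remaining level the calculation finds that going from B3LYP-D3(BJ)/def2-SVP to ωB97M-V/def2-TZVP//B3LYP-D3(BJ)/def2-SVP, in electronic energy in the gas phase, raises the barrier, counted from the minimum at the reactant end of the path, by 1.1 kcal/mol.

How high, then, is the climb itself at each of the three levels? In the same order of levels, the calculation finds that the barrier in electronic energy above the minimum at the reactant end of the path in the gas phase, always with the saddle point and the minima on both sides as optimised at B3LYP-D3(BJ)/def2-SVP, comes to 22.3 kcal/mol at B3LYP-D3(BJ)/def2-SVP, 22.4 kcal/mol at M06-2X/def2-TZVP and 23.4 kcal/mol at ωB97M-V/def2-TZVP.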